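The groups at the reacting atoms can be read from the drawing: `C[N-:7][N+:1]#[C:3]c1ccccc1.Br[C:9]#[CH:2]>>C[n:7]1[n:1][c:3](-c2ccccc2)[c:9](Br)[cH:2]1`. As drawn, from left to right, this step is a 1,3-dipolar cycloaddition of a nitrile imine to an alkyne. In the nitrile imine `C[N-:7][N+:1]#[C:3]c1ccccc1`, N7 carries a methyl group and the formal negative charge, the central N1 carries the formal positive charge, and C3 carries a phenyl group and is joined to N1 by a triple bond. In the alkyne `[CH:2]#[C:9]Br`, C9 carries the bromine, C2 carries the hydrogen, and a triple bond joins the two carbons. Two bonds form: C3-C9 links the phenyl-bearing carbon to the bromine-bearing carbon, and N7-C2 links the methyl-bearing nitrogen to the hydrogen-bearing carbon. C3-N1, drawn triple in the nitrile imine, is drawn double in the product, and C9-C2, drawn triple in the alkyne, is drawn double there as well. The product `C[n:7]1[cH:2][c:9](Br)[c:3](-c2ccccc2)[n:1]1` is a five-membered ring of two adjacent nitrogens and three carbons, and the formal charges on N7 and N1 are gone. Counted from the complex of the two partners: electronic energies, gas phase, geometries from B3LYP-D3(BJ)/def2-SVP throughout. 10.4 kcal/mol at B3LYP-D3(BJ)/def2-SVP, 11.0 kcal/mol at B3LYP-D3(BJ)/def2-TZVP: this step's barrier moves by +0.6 kcal/mol between the two. The moves of 121 steps computed alike in its class have the median +0.8 kcal/mol; the middle eight tenths reach from 0.0 kcal/mol to +1.2 kcal/mol: this step lies inside that span. The class's median added to the barrier at B3LYP-D3(BJ)/def2-SVP estimates the barrier at B3LYP-D3(BJ)/def2-TZVP for a next step computed alike, 0.8 kcal/mol being the allowance: eight of ten or more of the counted steps lay inside. This step's own barriers, 10.4 kcal/mol at B3LYP-D3(BJ)/def2-SVP and 11.0 kcal/mol at B3LYP-D3(BJ)/def2-TZVP, differ by 0.6 kcal/mol; adding the median gives 11.2 kcal/mol and leaves 0.2 kcal/mol: within the allowance. This step belongs to the 121 steps counted.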